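`O=C/[CH:6]=[CH:9]/[CH2:7][Si:4](F)(F)F`

Let me set this out. What stays the same: in both reactions Si4 carries three fluorines and sits on C7, C7 is bonded to C9, and C9 is double-bonded to C6. I write out the formyl case: `O=C/[CH:6]=[CH:9]/[CH2:7][Si:4](F)(F)F>>O=C[C@@H:6]([CH:9]=[CH2:7])[Si:4](F)(F)F`. I write out the 4-methylphenyl case too: `Cc1ccc(/[CH:6]=[CH:9]/[CH2:7][Si:4](F)(F)F)cc1>>Cc1ccc([C@H:6]([CH:9]=[CH2:7])[Si:4](F)(F)F)cc1`. Now I read the drawings. Si4-C6 forms and Si4-C7 breaks. C7-C9 rises to a double bond. C9-C6 drops to a single bond. So Si4 moves from one end of the three-carbon chain to the other.

Now the one change. The group on C6 differs: a formyl group in one reaction, a 4-methylphenyl group in the other. That group sits directly on an atom that gains a bond. Nothing else differs. I have three questions. What does the swap do to the barrier? Does it alter the forming bond at C6? Does it reach the breaking bond at C7, at the other end of the chain?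

I need an energy now. Unless something else is named, barriers are counted from the minimum at the reactant end of the path and given in electronic energy, in the gas phase, at ωB97M-V/def2-TZVP//B3LYP-D3(BJ)/def2-SVP. I take the barrier question. In the calculation, going from the 4-methylphenyl member to the formyl member lowers the barrier in electronic energy above the minimum at the reactant end of the path at ωB97M-V/def2-TZVP//B3LYP-D3(BJ)/def2-SVP in the gas phase by 5.1 kcal/mol, from 47.5 kcal/mol to 42.4 kcal/mol.

Next, the transition states. By bond order is meant the Wiberg bond order in the IAO basis, at B3LYP-D3(BJ)/def2-SVP. The group stands on C6. The bond to ask about now is Si4-C6. In the optimised structures, Si4-C6 at the transition state of the 4-methylphenyl member, 2.18 Å, is shorter than that bond at the transition state of the formyl member, 2.23 Å. Then Si4-C7, and how evenly the two bonds change. The two members are about the same in the Si4-C7 distance, the mean share of their change in bond order that the two forming and breaking bonds have made and the synchronicity, all at the transition state.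

Now each member on its own. How far has each bond come in the 4-methylphenyl member? At the transition state of the 4-methylphenyl member, Si4-C6 is less advanced than Si4-C7. The saddle point there shows Si4-C6 at 2.18 Å and Si4-C7 at 2.21 Å at the transition state of the 4-methylphenyl member. The formyl member is next. Si4-C7 is further along than Si4-C6 at the transition state of the formyl member. By length, Si4-C6 at the transition state of the formyl member, 2.23 Å, and Si4-C7, 2.21 Å, are about the same. And where does each transition state sit on the path? The transition state is central in both members.

Now the end of the step, with Si4 on C6. By the calculation, the reaction energy in electronic energy between the minima at the two ends of the path at ωB97M-V/def2-TZVP//B3LYP-D3(BJ)/def2-SVP in the gas phase for the 4-methylphenyl member, 5.3 kcal/mol, and that for the formyl member, 4.7 kcal/mol, are about the same. I look at the two barriers again. The 4-methylphenyl member has a barrier of 47.2 kcal/mol in electronic energy above the minimum at the reactant end of the path at B3LYP-D3(BJ)/def2-SVP in the gas phase for the 4-methylphenyl member. The formyl member has a barrier of 42.2 kcal/mol in electronic energy above the minimum at the reactant end of the path at B3LYP-D3(BJ)/def2-SVP in the gas phase for the formyl member.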